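Question: in the reaction drawn below, is it the carbonyl oxygen of the aldehyde whose charge changes most toward the negative on the way to the transition state?

`N#C[C:5]1=[CH:2]C[CH:9]=[CH:8]1.FC(F)(F)[CH:1]=[O:3]>>N#C[C:5]1=[CH:8][C@H:9]2C[C@@H:2]1[C@H:1](C(F)(F)F)[O:3]2`

Answer. The drawing shows a cyclopentadiene that bears a cyano group and an aldehyde that bears a trifluoromethyl group. The bonds C2-C1 and C9-O3 form, which closes an oxygen-bridged bicyclic product; no bond breaks. The transition state is exo, and its reacting atoms form a ring of six. In the calculation, at the reactant end of the path the two partners lie side by side in one complex.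

The IAO charges on the labelled atoms, at B3LYP-D3(BJ)/def2-SVP, in e, each at the reactant end of the path, at the transition state and at the product end: C2 -0.11, -0.12, -0.12; C5 -0.06, 0.00, -0.04; C8 -0.15, -0.13, -0.12; C9 -0.12, 0.00, 0.08; C1 0.22, 0.10, 0.04; O3 -0.33, -0.45, -0.40.

O3 is the carbonyl oxygen of the aldehyde, and C1 is the carbonyl carbon next to it, the one that holds the trifluoromethyl group; on the way to the transition state O3 and C1 have become more negative by 0.12 e and 0.12 e: the two largest such shifts among the labelled atoms. C9 is the diene end remote from the cyano group, flanked by the ring methylene and by C8, and it is the carbon that bonds to oxygen; on the way to the transition state C9 has become more positive by 0.12 e: the largest such shift among the labelled atoms. By the transition state the larger part of the shift in charge on the labelled atoms has taken place.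

Again reactant end, transition state, product end of the path: the Wiberg orders (IAO basis, at B3LYP-D3(BJ)/def2-SVP) of the bonds that change: C2-C1 0.02, 0.50, 0.95; C9-O3 0.00, 0.28, 0.91; C5-C8 1.09, 1.38, 1.77; C2-C5 1.67, 1.27, 0.97; C8-C9 1.82, 1.45, 1.00; C1-O3 1.95, 1.44, 0.97.

C2-C1 joins the carbonyl carbon to the diene end that neighbours the cyano-bearing carbon, and C9-O3 joins the oxygen to the other diene end; at the transition state C2-C1, which forms, has gone through 52% of its change in bond order, the most among the bonds that form or break, and C9-O3, which forms, through 31%, the least. Reactant end of the path, transition state, product end: in that order, the sum of the Wiberg orders of the changing bonds that end at one atom: O3 (C9-O3 and C1-O3): 1.95, 1.72, 1.88, the transition state's the lowest of the three; C1 (C2-C1 and C1-O3): 1.97, 1.94, 1.92, all three within 0.10 of each other; C9 (C9-O3 and C8-C9): 1.82, 1.73, 1.91, the transition state's neither the lowest nor the highest of the three by as much as 0.10.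

For the approach of the aldehyde to the cyano-substituted diene the computation arrives at a barrier in electronic energy above the separated molecules at ωB97M-V/def2-TZVP//B3LYP-D3(BJ)/def2-SVP in the gas phase that comes to 15.5 kcal/mol.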